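How far have the two new bonds come when this pair of molecules stands at its saddle point, and how high is that point?

Let us put the step on the board: `c1ccc([C:8]#[N+:3][S-:6])cc1.CS(=O)(=O)[C:4](C)=[CH2:5]>>CS(=O)(=O)[C@:4]1(C)[S:6][N:3]=[C:8](c2ccccc2)[CH2:5]1`.

The step drawn here, read from left to right, is a 1,3-dipolar cycloaddition of a nitrile sulfide to an alkene.

Partner A is `[S-:6][N+:3]#[C:8]c1ccccc1`, which bears N3, S6 and C8, and partner B is `[CH2:5]=[C:4](C)S(C)(=O)=O`, which bears C4 and C5.

We start with what the drawing tells us. In partner A, C8 carries the phenyl ring, and N3 links C8 to S6, with a formal plus on N3 and a formal minus on S6. In partner B, C4 carries a methyl group and the methylsulfonyl group, and C5 is a plain methylene end. Two bonds form, C8-C5 and S6-C4. C5-C4 drops to a single bond, and C8-N3 is drawn triple on the left and double on the right. The product is a five-membered ring.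

That leaves several things open. How long are the forming bonds at the saddle point? How far has each one come? Where does that place the saddle point between the two ends? And which partner gives electrons?

We begin with the geometry. The optimised saddle point has C8-C5 at 2.27 Å and S6-C4 at 2.73 Å at the transition state. The finished ring has C8-C5 at 1.52 Å at the product end of the path and S6-C4 at 1.87 Å.

To go from lengths to bonding, we need one convention: charges are IAO charges and bond orders are Wiberg bond orders in the IAO basis, at B3LYP-D3(BJ)/def2-SVP. On the new bonds, the calculation has C8-C5 with a bond order of 0.27 at the transition state and S6-C4 with a bond order of 0.22. C8-C5 has made 27% of its change in bond order, and S6-C4 has made 24% of its change in bond order. On average the two forming bonds stand at 25% of their change in bond order.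

Now the two old multiple bonds. Here we find C8-N3 with a bond order of 2.12 and C5-C4 with a bond order of 1.64.

Where on the path are we, then? The saddle point is early, and along the path the bonds change in one stage. The two forming bonds come with a synchronicity of 0.93 at the transition state.

Now we turn to the electrons, and from here on energies enter the argument: what follows is electronic energy at PBE0-D3(BJ)/def2-TZVP on geometries from B3LYP-D3(BJ)/def2-SVP in the gas phase, with each barrier counted from the separated molecules, wherever nothing else is named. Which pairing of frontier orbitals lies closer? The gap from the HOMO of partner A to the LUMO of partner B at B3LYP-D3(BJ)/def2-SVP, 4.8 eV, is smaller than the gap from the HOMO of partner B to the LUMO of partner A at B3LYP-D3(BJ)/def2-SVP, 5.8 eV.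

Do the atoms show a shift of charge as the partners meet? On the sulfur end we have S6 with a charge of -0.13 e at the reactant end of the path and then S6 with a charge of 0.09 e at the transition state. On the methylene end of partner B we have C5 with a charge of -0.26 e at the reactant end of the path and then C5 with a charge of -0.31 e at the transition state.

How high is the climb to this saddle point? The calculation gives a barrier of 4.0 kcal/mol in electronic energy above the separated molecules at PBE0-D3(BJ)/def2-TZVP//B3LYP-D3(BJ)/def2-SVP in the gas phase.

And where does the step end? It ends with a reaction energy that comes to -51.9 kcal/mol in electronic energy between the separate, relaxed molecules of the two sides at PBE0-D3(BJ)/def2-TZVP//B3LYP-D3(BJ)/def2-SVP in the gas phase.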